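Two bonds have to be made in `CC(=O)[N-:4][N+:3](C)=[CH2:9].C[C:8]#[C:6]C=O>>CC(=O)[N:4]1[N:3](C)[CH2:9][C:6](C=O)=[C:8]1C`: C9-C6 and N4-C8. No bond has to be broken outright, and two bonds change their order: C9-N3 drops to a single bond, and C6-C8 drops from a triple to a double bond.

The step drawn here, read from left to right, is a 1,3-dipolar cycloaddition of an azomethine imine to an alkyne.

The left-hand molecule, `[CH2:9]=[N+:3](C)[N-:4]C(C)=O`, offers a chain of three reacting atoms: C9, N3 and N4. C9 is a methylene end, carrying two hydrogens and doubly bonded to N3. N3 bears a methyl group and the formal positive charge. N4 is singly bonded to N3, bears the formal negative charge and carries an acetyl group, attached through its carbonyl carbon. The partner, `C[C:8]#[C:6]C=O`, offers two reacting atoms, C6 and C8, joined by the triple bond. C8 bears a methyl group. C6 bears a formyl group, attached through its carbonyl carbon. The two alkyne carbons therefore carry different groups, and the drawn product pairs the ends in one specific way: the methylene end C9 bonds to the formyl-bearing C6, and the acetyl-bearing N4 bonds to the methyl-bearing C8. The product, `CC(=O)[N:4]1[C:8](C)=[C:6](C=O)[CH2:9][N:3]1C`, contains one new five-membered ring made of N4, N3, C9, C6 and C8, with a carbon-carbon double bond between the two former alkyne carbons. Both nitrogens in it are uncharged, and every substituent of the starting molecules remains on its original atom.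

In this class two molecules meet at the saddle point; level, geometries and harmonic frequencies: B3LYP-D3(BJ)/def2-SVP, gas phase; both barriers count from the separated molecules. Vibrations keep half a quantum each even at absolute zero: the zero-point energy; its change on the way to the saddle point goes into the barrier. The barrier goes from 4.0 kcal/mol in electronic energy to 5.3 kcal/mol with zero-point energy: by +1.3 kcal/mol. Four in five of 54 counted reactions of the class show a correction from +0.7 kcal/mol to +1.2 kcal/mol, median +1.0 kcal/mol. A margin of 0.3 kcal/mol around the electronic barrier plus 1.0 kcal/mol took in at least four in five of these reactions: keep it for a further reaction. This reaction's own sum, 5.0 kcal/mol, misses the computed 5.3 kcal/mol by 0.3 kcal/mol: inside the margin.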